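`c1csc(/[CH:1]=[CH:5]/[CH:4]=[CH2:3])c1.C[N:6]=[O:2]`

Start with the ring of atoms in which the bonds change: C1, C5, C4, C3, O2 and N6, six reacting atoms that close into a ring at the saddle point. You have two molecules, the diene `[CH2:3]=[CH:4]/[CH:5]=[CH:1]/c1cccs1`, which carries a thiophene ring on C1, and the nitroso compound `CN=O`. Written with labels, the whole step is `c1csc(/[CH:1]=[CH:5]/[CH:4]=[CH2:3])c1.C[N:6]=[O:2]>>C[N:6]1[C@@H:1](c2cccs2)[CH:5]=[CH:4][CH2:3][O:2]1`.

What has to happen? Read it off the drawing. C1-N6 forms and C3-O2 forms, two new bonds. C1-C5 drops to a single bond, and C4-C3 drops to a single bond too. C5-C4 rises to a double bond. N6-O2 drops to a single bond. The product `CN1OCC=C[C@@H]1c1cccs1` holds nitrogen and oxygen side by side in its new ring, with the thiophene on the carbon next to nitrogen. The saddle point that was located is the exo one.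

Now to energies, and you need a convention before any of them: barriers are counted from the separated molecules; unless something else is named they are given in electronic energy, in the gas phase, at B3LYP-D3(BJ)/def2-SVP. That is also the level at which the saddle point and the minima on both sides were optimised; each other level is a single point on those structures.

Here are the open questions. How high is the barrier, and what does leaving the geometry's own level do to it?

Take the shifts one at a time, and begin by keeping the functional's name and swapping the basis set: in electronic energy in the gas phase, the change from B3LYP-D3(BJ)/def2-SVP to B3LYP-D3(BJ)/6-31G(d)//B3LYP-D3(BJ)/def2-SVP moves the barrier, counted from the separated molecules, by 0.6 kcal/mol, which counts as about the same. Next comes a level of another name: in electronic energy in the gas phase, the change from B3LYP-D3(BJ)/def2-SVP to PBE0-D3(BJ)/def2-TZVP//B3LYP-D3(BJ)/def2-SVP raises the barrier, counted from the separated molecules, by 2.1 kcal/mol. What about the two levels that share a third name? For one of them, in electronic energy in the gas phase, the change from B3LYP-D3(BJ)/def2-SVP to M06-2X/6-311+G(d,p)//B3LYP-D3(BJ)/def2-SVP raises the barrier, counted from the separated molecules, by 7.0 kcal/mol. For its sibling, in electronic energy in the gas phase, the change from B3LYP-D3(BJ)/def2-SVP to M06-2X/def2-TZVP//B3LYP-D3(BJ)/def2-SVP raises the barrier, counted from the separated molecules, by 8.5 kcal/mol. One level is left, and there, in electronic energy in the gas phase, the change from B3LYP-D3(BJ)/def2-SVP to ωB97X-D/def2-SVP//B3LYP-D3(BJ)/def2-SVP raises the barrier, counted from the separated molecules, by 5.1 kcal/mol.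

Now you can take in the barriers themselves, one after another for this one saddle point: the barrier in electronic energy above the separated molecules in the gas phase, always with the saddle point and the minima on both sides as optimised at B3LYP-D3(BJ)/def2-SVP, comes to 13.9 kcal/mol at B3LYP-D3(BJ)/def2-SVP, 13.3 kcal/mol at B3LYP-D3(BJ)/6-31G(d), 20.8 kcal/mol at M06-2X/6-311+G(d,p), 22.4 kcal/mol at M06-2X/def2-TZVP, 16.0 kcal/mol at PBE0-D3(BJ)/def2-TZVP and 19.0 kcal/mol at ωB97X-D/def2-SVP.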